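`c1ccc([C:1]#[N+:2][S-:7])cc1.CC[C:9]#[CH:6]`

Phenyl sits on C1, at one end of the chain of C1, N2 and S7; S7 at the other end bears the formal negative charge and N2 the positive one. On the alkyne, C9 carries the ethyl group and C6 carries one hydrogen. As drawn: `c1ccc([C:1]#[N+:2][S-:7])cc1.CC[C:9]#[CH:6]>>CC[c:9]1[c:1](-c2ccccc2)[n:2][s:7][cH:6]1`.

The step drawn here, read from left to right, is a 1,3-dipolar cycloaddition of a nitrile sulfide to an alkyne.

C1-C9 and S7-C6 are the new bonds. The product is a five-membered ring with phenyl and ethyl on neighbouring carbons.

The forecaster reasoned that this dipole was high in energy and reactive toward alkynes, so the barrier should be low. It thought the phenyl group on C1 would stabilise the reactant by conjugation and so raise the barrier. The forecaster judged that S7 would rather bond to the substituted carbon C9, and it thought this orientation would cost some barrier. For the energy of the whole step, the forecaster reasoned that losing the dipole and the alkyne triple bond would be more than repaid by two new bonds and an aromatic ring.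

Convention for everything below: unless the sentence names something else, read every energy as electronic energy at ωB97M-V/def2-TZVP on geometries from B3LYP-D3(BJ)/def2-SVP in the gas phase and every barrier as measured from the separated molecules.

The calculation finds a barrier that comes to 12.6 kcal/mol in electronic energy above the separated molecules at ωB97M-V/def2-TZVP//B3LYP-D3(BJ)/def2-SVP in the gas phase. The blind forecast of 11.0 kcal/mol for the barrier in electronic energy above the separated molecules at ωB97M-V/def2-TZVP//B3LYP-D3(BJ)/def2-SVP in the gas phase was 1.6 kcal/mol too low, which counts as a hit.

Now up the ladder of energy kinds. First rung: a barrier that comes to 13.2 kcal/mol in electronic energy with zero-point energy above the separated molecules at ωB97M-V/def2-TZVP//B3LYP-D3(BJ)/def2-SVP in the gas phase. Then comes a barrier that comes to 12.9 kcal/mol in enthalpy above the separated molecules at ωB97M-V/def2-TZVP//B3LYP-D3(BJ)/def2-SVP in the gas phase.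

The quantity that enters the rate constant is the difference between the saddle point and the reactants at a given temperature and standard state.

The next rung is a barrier that comes to 24.6 kcal/mol in free energy (harmonic, 1 atm) above the separated molecules at ωB97M-V/def2-TZVP//B3LYP-D3(BJ)/def2-SVP in the gas phase. The barrier, counted from the separated molecules, rises by 12.0 kcal/mol when free energy (harmonic, 1 atm) takes the place of electronic energy at B3LYP-D3(BJ)/def2-SVP in the gas phase. Swapping the treatment of low modes brings a barrier that comes to 25.6 kcal/mol in free energy (low modes after Grimme, 1 atm) above the separated molecules at ωB97M-V/def2-TZVP//B3LYP-D3(BJ)/def2-SVP in the gas phase. The change of standard state brings a barrier that comes to 22.7 kcal/mol in free energy (harmonic, 1 M) above the separated molecules at ωB97M-V/def2-TZVP//B3LYP-D3(BJ)/def2-SVP in the gas phase. With both changes comes a barrier that comes to 23.7 kcal/mol in free energy (low modes after Grimme, 1 M) above the separated molecules at ωB97M-V/def2-TZVP//B3LYP-D3(BJ)/def2-SVP in the gas phase.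

So far every count ran from the separated molecules. The two partners also form a complex at the reactant end of the path. That minimum is a starting point of its own, with a barrier that comes to 18.1 kcal/mol in electronic energy above the complex of the two partners at ωB97M-V/def2-TZVP//B3LYP-D3(BJ)/def2-SVP in the gas phase. Its free-energy counterpart is a barrier that comes to 21.1 kcal/mol in free energy (harmonic, 1 atm) above the complex of the two partners at ωB97M-V/def2-TZVP//B3LYP-D3(BJ)/def2-SVP in the gas phase.

How far apart do the two zeros lie? Counted from the complex of the two partners the barrier in electronic energy at B3LYP-D3(BJ)/def2-SVP in the gas phase is 6.6 kcal/mol higher than counted from the separated molecules. One caution: in a basis of this size each partner borrows the other's basis functions once the two are close, which lowers the complex and the transition state by a few kcal/mol against the separated molecules (basis-set superposition).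

Now the far end of the step. The path has a reaction energy of -78.2 kcal/mol in electronic energy between the minima at the two ends of the path at ωB97M-V/def2-TZVP//B3LYP-D3(BJ)/def2-SVP in the gas phase. The same path shows a reaction energy of -70.2 kcal/mol in electronic energy between the minima at the two ends of the path at B3LYP-D3(BJ)/def2-SVP in the gas phase. The step has a reaction energy of -83.7 kcal/mol in electronic energy between the separate, relaxed molecules of the two sides at ωB97M-V/def2-TZVP//B3LYP-D3(BJ)/def2-SVP in the gas phase. The blind forecast of -76.0 kcal/mol for the reaction energy in electronic energy between the separate, relaxed molecules of the two sides at ωB97M-V/def2-TZVP//B3LYP-D3(BJ)/def2-SVP in the gas phase was 7.7 kcal/mol too high.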